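The forecaster could see the drawn structures and which bonds change, and it could see no number from the calculation. The step as drawn is `C=C(Cl)/[CH:1]=[CH:9]\[CH:4]=[CH:6]/[CH2:7]C(C)(C)C>>C=C(Cl)[CH2:1]/[CH:9]=[CH:4]\[CH:6]=[CH:7]\C(C)(C)C`. As drawn, from left to right, this step is a [1,5]-sigmatropic hydrogen shift.

Start with the drawing. H7 sits on C7, a carbon that also carries the tert-butyl group. C7 is one end of a chain of five carbons, C7, C6, C4, C9 and C1, and C1 at the other end carries the chlorinated vinyl group. In the reactant the two double bonds of this chain lie at C1-C9 and C4-C6. H7-C7 breaks and H7-C1 forms. C9-C1 drops to a single bond, and C6-C4 drops to a single bond as well. C4-C9 rises to a double bond, and C7-C6 rises to a double bond too. The tert-butyl group and the chlorinated vinyl group stay on their carbons, and C1 ends up saturated.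

The forecaster pictured the chain in an arrangement that would already bring its two ends near each other. It expected one hydrogen to bridge those ends, partly bonded to both at the saddle point. The forecaster reasoned that the chlorinated vinyl group would give the reactant a full run of conjugation. It expected the product to lose part of that, since C1 would become saturated. It mistook the diene of the product for a more substituted, trans-configured one (the diene is no more substituted than the reactant's, and only C7-C6 is trans) and judged that this would offset the loss, so the step should come out close to thermoneutral. The forecaster concluded that the transition state should be central, with H7 roughly midway and H7-C7 a little longer than H7-C1. The forecaster thought that a hydrogen shared between two carbons would carry a cost of its own. It expected the locking of a flexible chain into a cyclic shape to add to the free energy, and it expected the alkyl and vinyl groups to take a little back. It concluded with one figure for the barrier and one length for each partial bond to H7.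

Now for the energies. What follows is free energy (low modes after Grimme, 1 M) at PBE0-D3(BJ)/def2-SVP on geometries from B3LYP-D3(BJ)/def2-SVP in the gas phase wherever nothing else is named, with each barrier counted from the reactant at its lowest located minimum. For the step as a whole, the calculation has a reaction energy of 0.3 kcal/mol in free energy (low modes after Grimme, 1 M) between the separate, relaxed molecules of the two sides at PBE0-D3(BJ)/def2-SVP//B3LYP-D3(BJ)/def2-SVP in the gas phase. To get across, the molecule has to clear a barrier in free energy (low modes after Grimme, 1 M) above the reactant at its lowest located minimum at PBE0-D3(BJ)/def2-SVP//B3LYP-D3(BJ)/def2-SVP in the gas phase that comes to 30.0 kcal/mol. The blind forecast of 34.0 kcal/mol for the barrier in free energy (low modes after Grimme, 1 M) above the reactant at its lowest located minimum at PBE0-D3(BJ)/def2-SVP//B3LYP-D3(BJ)/def2-SVP in the gas phase was 4.0 kcal/mol too high.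

Next comes the question of how far each bond has moved at the top of that climb. The charges are IAO charges and the bond orders are of Wiberg's kind, in the IAO basis, at B3LYP-D3(BJ)/def2-SVP. The moving hydrogen carries a charge of 0.13 e on H7 at the reactant end of the path, beside a charge of 0.13 e on H7 at the transition state. The carbon it leaves has a charge of -0.24 e on C7 at the reactant end of the path, beside a charge of -0.18 e on C7 at the transition state. The carbon that receives it has a charge of -0.16 e on C1 at the reactant end of the path, beside a charge of -0.21 e on C1 at the transition state. The two bonds to hydrogen show a bond order of 0.46 for H7-C7 and a bond order of 0.43 for H7-C1. Of the chain bonds that end up double, the calculation has a bond order of 1.38 for C7-C6 and a bond order of 1.51 for C4-C9. The pair that start double show a bond order of 1.41 for C6-C4 and a bond order of 1.30 for C9-C1. H7-C7 stands at 51% of its change in bond order, and H7-C1 stands at 46% of its change in bond order. On average the two forming and breaking bonds stand at 49% of their change in bond order. On the shape of the saddle point, the blind forecast that the transition state would be central holds: this is a central transition state. At the transition state, H7-C7 and H7-C1 are about equally far along, and along the path H7-C7 and H7-C1 change together. The path runs in one stage.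

That leaves the distances, and a ruler is what a bench chemist trusts most. The path opens with H7-C7 measuring 1.10 Å at the reactant end of the path. Next along the path comes H7-C7 measuring 1.42 Å at the transition state. The forecast of 1.44 Å for H7-C7 was 0.02 Å too long, which counts as a hit. The other end of the path has H7-C1 measuring 1.10 Å at the product end of the path. H7-C7 at the transition state, 1.42 Å, is shorter than H7-C1, 1.46 Å. The blind forecast of 1.42 Å for H7-C1 at the transition state was 0.04 Å too short, which counts as a hit.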